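Let us begin where the forecaster began, with this drawing: `c1cc2c(cc1)[c:4]([cH:5][cH:6]c2C(=O)O)NC(c1ccc(-c2ccc(NC(=O)c3ccc(cc3)[N+]([O-])=O)cc2)cc1)=O.[CH3:7]>>c1c(C(=O)Nc2ccc(cc2)-c2ccc(C(N[C:4]3c4c(cccc4)C(C(=O)O)=[CH:6][C@H:5]3[CH3:7])=O)cc2)ccc([N+]([O-])=O)c1`. The forecaster reasoned that the attacked ring was the less aromatic part of a naphthalene unit, and that it should give up less stabilisation than benzene would.

Now we read the drawing for ourselves. In the substrate C4 carries the amide nitrogen, and C5 and C6 are ring carbons that each carry one hydrogen. In the product C5 is bonded to C4, C6, C7 and one hydrogen, and C4 is the carbon drawn as the radical centre. C5-C7 is the one bond that forms, and no drawn bond breaks. The step is an attack of a small carbon radical at a ring carbon of a six-membered aromatic ring.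

We go back to the forecaster's reasoning. The forecaster thought the unpaired electron should sit mainly on C4, spread into the intact benzene ring and, through it, the alkene unit at C6. The forecaster argued that the amide nitrogen should act as a donor, and that the carboxylic acid group should act as an acceptor. It reasoned that both should stabilise the adduct radical (probably a mistake for the acid group, which sits meta to C5 on a carbon that takes little of the unpaired electron), and that the polar match with the mildly nucleophilic methyl radical should help a little. The forecaster expected a low but real electronic barrier. It judged that bringing the two species together should cost much translational and rotational entropy, and that this cost should come on top in the free energy. The large flexible substrate was thought to change this little. The forecaster expected an early transition state because the addition should release energy, with a long C5-C7 bond.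

Now we open the calculation. Barriers count from the separate molecules, as gas-phase free energy (298 K and 1 atm, low modes treated after Grimme). A neural network potential named OrbMol v2 gave both energies and geometries.

We take the height of the step. For the substrate and the methyl radical the calculation arrives at an 18.4 kcal/mol barrier. The blind forecast of 15.0 kcal/mol for the barrier lies 3.4 kcal/mol under the calculated value. Setting the two sides of the step beside each other, we have a reaction energy that comes to -6.0 kcal/mol between the isolated, relaxed molecules of the two sides. One initial conformer underlies the barrier.

Now we look at the ring bonds around C5. The reactant has C4-C5 measuring 1.36 Å in the path's first minimum and a C5-C6 distance of 1.40 Å in the path's first minimum. The transition state shows a C4-C5 distance of 1.39 Å in the transition state and a C5-C6 distance of 1.43 Å in the transition state. The product has a C4-C5 length of 1.49 Å at the path's product end and a C5-C6 distance of 1.49 Å at the product end of the path. At the new bond the product has C5-C7 measuring 1.55 Å at the path's end. The transition state has C5-C7 at 2.22 Å in the transition structure. The guess of 2.30 Å for C5-C7 is 0.08 Å longer than the calculated value. The potential was built to copy ωB97M-V with def2-TZVPD. To agree with DFT on steps of this kind, the energy of the separated reactants was raised by four tenths of a kcal/mol.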